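`COC(=O)[N:8]=[N+:6]=[N-:5].CC(=O)OC[C:3]#[C:9]C`

Student: How does this ring close, and how far along is the closing at the transition state?

Tutor: Start with the ring of five atoms in which the bonds change: N8, N6 and N5 from one molecule, C3 and C9 from the other. Here is the step as drawn: `COC(=O)[N:8]=[N+:6]=[N-:5].CC(=O)OC[C:3]#[C:9]C>>COC(=O)[n:8]1[n:6][n:5][c:3](COC(C)=O)[c:9]1C`.

The step drawn here, read from left to right, is a 1,3-dipolar cycloaddition of an azide to an alkyne.

Partner A is `COC(=O)[N:8]=[N+:6]=[N-:5]`, which bears N5, N6 and N8, and partner B is `C[C:9]#[C:3]COC(C)=O`, which bears C3 and C9. Look at what sits around those atoms. N8 carries the ester group, C9 carries a methyl group, and C3 carries the acetoxymethyl group. In partner A the three nitrogens form a chain, and in partner B a triple bond joins C3 and C9. Two new bonds form, N8-C9 and N5-C3, and the drawing shows none breaking. Three questions are open. How far has each new bond come at the transition state? Which partner gives electrons? What does the climb cost?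

Take the geometry of the saddle point. The optimised structure has N8-C9 at 2.27 Å and N5-C3 at 2.14 Å at the transition state. In the finished ring we meet N8-C9 at 1.38 Å at the product end of the path and N5-C3 at 1.37 Å.

How far along are the two bonds? By bond order is meant the Wiberg bond order in the IAO basis, by charge the IAO charge, at B3LYP-D3(BJ)/def2-SVP. On average the two forming bonds stand at 22% of their change in bond order at the transition state. At the transition state, N5-C3 and N8-C9 are about equally far along. This is an early transition state, and the path has a single stage.

What about the bonds inside the partners? At the saddle point the calculation has a bond order of 1.38 for N8-N6 at the transition state, a bond order of 2.16 for N6-N5 and a bond order of 2.46 for C9-C3.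

Now the electrons. Partner B has given up 0.10 e of charge at the transition state, and partner A has taken up 0.10 e of charge at the transition state. Turning to the frontier orbitals, the gap from the HOMO of partner A to the LUMO of partner B at B3LYP-D3(BJ)/def2-SVP, 8.4 eV, is larger than the gap from the HOMO of partner B to the LUMO of partner A at B3LYP-D3(BJ)/def2-SVP, 5.6 eV.

That leaves the energies. Energies are given in free energy (low modes after Grimme, 1 atm) at ωB97M-V/def2-TZVP//B3LYP-D3(BJ)/def2-SVP in the gas phase and a barrier is counted from the separated molecules, unless something else is named. What does it take to bend each partner into shape? The 21.3 kcal/mol of electronic energy to distort partner A, the 8.1 kcal/mol of electronic energy to distort partner B and the electronic interaction energy of -16.3 kcal/mol between them add up to the barrier of 13.1 kcal/mol in electronic energy above the separated molecules at B3LYP-D3(BJ)/def2-SVP in the gas phase.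

How high is the climb in free energy? The calculation arrives at a barrier of 33.7 kcal/mol in free energy (low modes after Grimme, 1 atm) above the separated molecules at ωB97M-V/def2-TZVP//B3LYP-D3(BJ)/def2-SVP in the gas phase.

And where does the step end? It closes with a reaction energy of -49.4 kcal/mol in free energy (low modes after Grimme, 1 atm) between the separate, relaxed molecules of the two sides at ωB97M-V/def2-TZVP//B3LYP-D3(BJ)/def2-SVP in the gas phase.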